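Read off the bonds that have to be made and broken in this drawing: `C[SiH:1](C)[CH2:6][C:7](c1ccc(OC(F)(F)F)cc1)=[O:9]>>C[SiH:1](C)[O:9][C:7](c1ccc(OC(F)(F)F)cc1)=[CH2:6]`. Si1-O9 forms and Si1-C6 breaks. Look at the rest of the frame as well: C7-O9 drops to a single bond, and C6-C7 rises to a double bond. Si1 carries two methyl groups and a hydrogen, and C7 holds the aryl ring with its trifluoromethoxy group. The step drawn here, read from left to right, is a 1,3-shift of a silyl group from carbon to oxygen.

So what stands between these two structures? How high is the saddle point, and when someone asks you for "the barrier", which number do you quote? Let us fix our terms. What follows is electronic energy at ωB97M-V/def2-TZVP on geometries from B3LYP-D3(BJ)/def2-SVP in the gas phase wherever nothing else is named, with each barrier counted from the reactant at its lowest located minimum. On that footing, the step has a barrier of 29.2 kcal/mol in electronic energy above the reactant at its lowest located minimum at ωB97M-V/def2-TZVP//B3LYP-D3(BJ)/def2-SVP in the gas phase.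

Now walk through the kinds of energy, one at a time. What about zero-point energy? With it included, the step has a barrier of 28.2 kcal/mol in electronic energy with zero-point energy above the reactant at its lowest located minimum at ωB97M-V/def2-TZVP//B3LYP-D3(BJ)/def2-SVP in the gas phase. And enthalpy? Here you find a barrier of 27.9 kcal/mol in enthalpy above the reactant at its lowest located minimum at ωB97M-V/def2-TZVP//B3LYP-D3(BJ)/def2-SVP in the gas phase. Going from electronic energy to enthalpy at B3LYP-D3(BJ)/def2-SVP in the gas phase lowers the barrier, counted from the reactant at its lowest located minimum, by 1.3 kcal/mol.

Free energy comes next, with harmonic modes, and the calculation arrives at a barrier of 29.4 kcal/mol in free energy (harmonic, 1 atm) above the reactant at its lowest located minimum at ωB97M-V/def2-TZVP//B3LYP-D3(BJ)/def2-SVP in the gas phase. Going from electronic energy to free energy (harmonic, 1 atm) at B3LYP-D3(BJ)/def2-SVP in the gas phase moves the barrier, counted from the reactant at its lowest located minimum, by 0.2 kcal/mol, which counts as about the same. What if the low modes get a different treatment? Handled after Grimme, they give a barrier of 29.0 kcal/mol in free energy (low modes after Grimme, 1 atm) above the reactant at its lowest located minimum at ωB97M-V/def2-TZVP//B3LYP-D3(BJ)/def2-SVP in the gas phase.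

One choice remains, the standard state. The standard state of a free energy for dissolved species is the reference concentration at which each species is counted. With harmonic modes, that reference gives a barrier of 29.4 kcal/mol in free energy (harmonic, 1 M) above the reactant at its lowest located minimum at ωB97M-V/def2-TZVP//B3LYP-D3(BJ)/def2-SVP in the gas phase. With the low modes after Grimme, you get a barrier of 29.0 kcal/mol in free energy (low modes after Grimme, 1 M) above the reactant at its lowest located minimum at ωB97M-V/def2-TZVP//B3LYP-D3(BJ)/def2-SVP in the gas phase.

From where is all this counted? Every number up to here starts from the zero named above. The minimum at the reactant end of the path is a starting point of its own. Counted from it, the step has a barrier of 27.2 kcal/mol in electronic energy above the minimum at the reactant end of the path at ωB97M-V/def2-TZVP//B3LYP-D3(BJ)/def2-SVP in the gas phase.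

And where does the step lead? The path has a reaction energy in electronic energy between the minima at the two ends of the path at ωB97M-V/def2-TZVP//B3LYP-D3(BJ)/def2-SVP in the gas phase that comes to -9.6 kcal/mol. It also has a reaction energy in electronic energy between the minima at the two ends of the path at B3LYP-D3(BJ)/def2-SVP in the gas phase that comes to -7.2 kcal/mol.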